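The forecaster thought of this at once as a thermal ring closure of a conjugated four-atom chain. What anyone can read off the drawing: the open chain `C/[CH:6]=[C:2](O)/[N:5]=[C:9](\N)O` runs C6, C2, N5, C9, with a double bond at each end of it as drawn, and the product `C[CH:6]1[C:2](O)=[N:5][C:9]1(N)O` is a four-membered ring. C6 carries the methyl group, C2 a hydroxyl group, and C9 both an amino and a hydroxyl group. On going to the ring, C9-C6 forms. C2-C6 drops to a single bond, C2-N5 rises to a double bond, and C9-N5 drops to a single bond. The reacting atoms make a ring of four atoms at the transition state.

Now the reasoning toward the guesses. The forecaster reasoned that the small ring should cost energy relative to the open conjugated chain, so the closure should be uphill. The forecaster argued that the heteroatom groups on C9 and C2 could stabilise the partly made bond, and it reasoned that this would temper the barrier somewhat. It thought that the methyl group on C6 would get in the way of the groups on C9 as the ends swing toward each other. On balance the forecaster expected a barrier above that of simple pericyclic steps. From the uphill energetics the forecaster inferred that the transition state should look like the product, with the new bond expected to be already fairly short. The transition state was therefore guessed to be late.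

Next, what the calculation gives, geometry before energy. The saddle point has a single imaginary frequency of 497i cm-1. It shows a C9-C6 distance of 2.16 Å at the transition state, and the finished ring shows a C9-C6 distance of 1.58 Å at the product end of the path. A note on terms: by bond order is meant the Wiberg bond order in the IAO basis, by charge the IAO charge, at B3LYP-D3(BJ)/def2-SVP. At the saddle point the calculation gives a bond order of 0.42 for C9-C6 at the transition state, and C9-C6 stands at 43% of its change in bond order. The other three bonds of the ring come out with a bond order of 1.24 for C2-C6, a bond order of 1.44 for C2-N5 and a bond order of 1.16 for C9-N5. As for the course of the changes, along the path the bonds change in one stage. How does the charge at the two ends of the chain look? For C6 the calculation gives a charge of -0.28 e on C6 at the reactant end of the path and a charge of -0.30 e on C6 at the transition state. For C9 it gives a charge of 0.46 e on C9 at the reactant end of the path and a charge of 0.47 e on C9 at the transition state.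

Now the energies, with the convention for my later self: unless something else is named, an energy here is an electronic energy at M06-2X/def2-TZVP on geometries from B3LYP-D3(BJ)/def2-SVP in the gas phase, and a barrier is counted from the minimum at the reactant end of the path. The calculation gives a barrier of 45.8 kcal/mol in electronic energy above the minimum at the reactant end of the path at M06-2X/def2-TZVP//B3LYP-D3(BJ)/def2-SVP in the gas phase. For the step as a whole it gives a reaction energy of 15.2 kcal/mol in electronic energy between the minima at the two ends of the path at M06-2X/def2-TZVP//B3LYP-D3(BJ)/def2-SVP in the gas phase.

Verdicts, item by item. On the new bond: the blind forecast of 2.15 Å for C9-C6 at the transition state came out 0.01 Å too short, which counts as a hit. On where the saddle point lies along the path: the blind forecast that the transition state would be late does not hold: this is a central transition state. On the height of the climb: the blind forecast of 41.0 kcal/mol for the barrier in electronic energy above the minimum at the reactant end of the path at M06-2X/def2-TZVP//B3LYP-D3(BJ)/def2-SVP in the gas phase came out 4.8 kcal/mol too low.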